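Two reactions go up on the board, one beside the other. The first reaction is `C=[C:13]=[CH:8]/[C:11](C)=[N:5]/C>>C=[C:13]1[N:5](C)[C:11](C)=[CH:8]1`, and the second reaction is `C[C:1](=[CH2:4])[NH:10][OH:9]>>C[C:1]([CH3:4])=[NH+:10][O-:9]`. Which of the two stands higher in barrier, the closure of the allene-bearing imine to a four-membered ring or the shift of a hydrogen from oxygen to carbon that turns the hydroxylated enamine into a nitrone, and how far apart do they stand in electronic energy and in free energy?

Let us take the first reaction and walk along its reactant from the left. We begin at a methylene carbon that bears no label and is doubly bonded to C13. C13 is doubly bonded again to C8, so these three carbons make an allene with C13 in the middle. C8 bears one hydrogen and a single bond to C11. C11 bears a methyl group and a double bond to N5, and N5 bears a methyl group of its own, so the right-hand part of the molecule is an imine. That is three double bonds in an open chain, two of them meeting at C13. Along the chain, N5, C11, C8 and C13 make a row of four atoms, with nitrogen at one end and the middle carbon of the allene at the other.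

Now we look across the arrow. N5-C13 forms, and it is the one new bond of the drawing. The two ends of our row are joined. The product has a ring of four members, one nitrogen and three carbons. No bond breaks. The rest of the change is a shifting of double bonds around that ring. C8-C13 drops to a single bond. C11-C8 rises to a double bond. C11-N5 drops to a single bond. The double bond from C13 to the methylene carbon stays where it was, and it now stands outside the ring. N5 ends with three single bonds, to C11, to C13 and to its methyl group. What we have at the end that we lacked at the start is a ring, a carbon-carbon double bond inside it, and a nitrogen with no double bond at all. Counting bonds to hydrogen, the methylene carbon has two, C8 has one and each methyl group has three: nine on the left of the arrow, and the same nine on the right.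

The second reaction starts from a different sort of chain. C1 bears a methyl group, a double bond to C4 and a single bond to N10, so C4 is a methylene end and the left-hand part of the molecule is an enamine. N10 bears one hydrogen and a single bond to O9. O9 bears H9, and the two make a hydroxyl group on the nitrogen. Nothing in the reactant carries a formal charge, and there is one double bond in it.

Across the arrow, H9 has changed hands. C4-H9 forms and O9-H9 breaks: one bond made, one bond lost, and H9 goes from the oxygen end of the molecule to the carbon end. N10-C1 rises to a double bond. C1-C4 drops to a single bond. The methylene end has become a second methyl group, so C1 now bears two methyl groups and a double bond to N10. N10 keeps its own hydrogen and carries a formal plus. O9 bears no hydrogen any more and carries a formal minus. That makes the product a nitrone, and what is there at the end that was not there at the start is a carbon-nitrogen double bond and a pair of opposite formal charges on neighbouring atoms. The count of bonds to hydrogen runs three on the methyl group, two on C4, one on N10 and one on O9: seven on the left of the arrow. On the right there are again seven, six on the two methyl groups and one on N10.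

Set the two drawings next to each other. Both are one molecule going to one molecule, with no atom lost on the way. Both shift a double bond along a row of atoms, and both end with one new bond at a carbon atom. The differences are plain to read as well. The first reaction closes a ring, and the second reaction ends as an open chain. The new bond of the first reaction joins nitrogen to carbon, and the new bond of the second reaction joins hydrogen to carbon. A double bond to nitrogen is there at the start of the first reaction and gone at its end, while in the second reaction it is absent at the start and present at the end. The product of the first reaction has no formal charge, and the product of the second reaction has two. The heavy atoms differ as well: seven in the first reaction, five in the second, and oxygen appears in the second reaction alone.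

Read side by side, in the second reaction a hydrogen is among the atoms whose bonds form or break, in the first reaction none is; both start from one molecule and end as one; the two are paired because their electronic barriers lie within 5.0 kcal/mol, their heavy atoms within three, they share no molecule and are not of one class.

The level is ωB97M-V/def2-TZVP on geometries from B3LYP-D3(BJ)/def2-SVP in the gas phase throughout; each barrier is counted from the minimum at the reactant end of the path. Zero-point and thermal terms come from a frequency calculation at B3LYP-D3(BJ)/def2-SVP, at 298.15 K.

From electronic energy to free energy, the first reaction's barrier in kcal/mol reads 32.0 (electronic energy), 31.2 (zero-point energy added), 30.7 (enthalpy), 32.4 (free energy, harmonic, 1 atm), 31.9 (free energy, low modes after Grimme, 1 M).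

The barrier of the second reaction, kind by kind, in kcal/mol: 27.5 (electronic energy), 24.5 (with zero-point energy), 24.1 (enthalpy), 24.9 (free energy, harmonic, 1 atm), 24.9 (free energy, low modes after Grimme, 1 M).

Each arrow on the board has a single molecule at its tail.

A move of the standard state from 1 atm to 1 M changes neither free-energy barrier: one species goes in and one saddle point comes out in each reaction. The low modes' treatment after Grimme moves the first reaction's barrier by -0.5 and the second's by 0.0 kcal/mol in the last step, apart from the standard state.

In electronic energy the first reaction's barrier is the higher by 4.5 kcal/mol, in free energy (low modes after Grimme, 1 M) by 7.0 kcal/mol: the gap has grown by 2.5 kcal/mol. Zero-point energy changes the first reaction's barrier less the second's by +2.2, the step to enthalpy by -0.1, the step to free energy by +0.9 and the last step by -0.5 kcal/mol: +2.5 kcal/mol in all, from +4.5 kcal/mol in electronic energy to +7.0 kcal/mol in free energy (low modes after Grimme, 1 M); a plus raises the first reaction's barrier against the second's. No other step moves the gap as far as zero-point energy does; in 74 of every 100 pairs of this kind (a hydrogen at the changing bonds in one reaction alone; both from one molecule to one) drawn as this one is, computed alike, in which one step leads at all, the same step leads. Zero-point energy shifts the second reaction's barrier by -3.0 and the first reaction's by -0.8 kcal/mol; 2.2 kcal/mol lies between the two steps, and the lower one is the second reaction's.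

O9-H9 sits at the outer end of the second reaction's reactant, on the hydroxyl oxygen that hangs from N10.

Above 2,500 cm-1 the first reaction has nine modes in the reactant and nine at the saddle point, the second seven and six; in both the first count equals the number of bonds to hydrogen atoms; O9-H9, the one bond to hydrogen that breaks in the second reaction, stands beside one such mode that is missing at its saddle point; the first reaction has no bond to hydrogen that breaks and keeps every such mode.

We sort the motions of both molecules into stretches of bonds to hydrogen and everything else: the modes above 2,500 cm-1 move the first reaction's barrier by +0.2 and the second's by -5.4 kcal/mol: the second reaction's part is the lower by 5.6 kcal/mol; all other modes together move the first's by -1.0 and the second's by +2.4 kcal/mol.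

Our own pair has the hydrogen on the move in the second reaction: the zero-point step is the lower where a hydrogen is among the atoms whose bonds form or break, as in 79 of 100 pairs of this kind; here every pair of the kind is counted, whichever step leads, and only the two zero-point steps are compared.

The modes above 2,500 cm-1 are the stretches of the bonds to hydrogen; in the second reaction the hydrogen whose bond breaks has no such stretch at the saddle point, and that stretch's zero-point energy comes off the barrier; the modes above 2,500 cm-1 put 5.6 kcal/mol between the two zero-point steps, and all other modes together take back 3.4 kcal/mol of it.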